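What sits on the reacting atoms of `CC(C)/[CH:1]=[S+:4]/[O-:7].COC(=O)[CH:2]=[CH2:5]>>COC(=O)[C@H:2]1[C@@H:1](C(C)C)[S:4][O:7][CH2:5]1`? C1 bears an isopropyl group and is doubly bonded to S4, which carries O7. S4 holds a formal positive charge and O7 a formal negative one. C2 bears the ester group and is doubly bonded to C5, a bare methylene end. What must change? Two bonds form, C1-C2 and O7-C5, and they close a ring of five atoms. C1-S4 drops to a single bond, and C2-C5 drops to a single bond. As drawn, from left to right, this step is a 1,3-dipolar cycloaddition of a sulfine (a thiocarbonyl oxide) to an alkene. The path at issue is endo, with the ester carbonyl s-cis to the C2-C5 double bond.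

What could be said of its height from the structures alone? The forecaster reasoned that the ester group would pull electron density out of the alkene. It reasoned that the oxygen end of the dipole would be the more nucleophilic one. The forecaster mistakenly judged that bonding oxygen to C5 would pair that end with the less activated end of the acrylate, when C5, the beta carbon, is in fact the more activated, electrophilic end. On that premise it expected this path to be somewhat less favourable than the alternative. It expected some added cost from the isopropyl group as C1 pyramidalized.

And the energy of the whole step? The forecaster reasoned that the step would trade one carbon-carbon pi bond and a weak carbon-sulfur pi bond for a strong carbon-carbon sigma bond and a carbon-oxygen sigma bond. It argued that the dipole would lose its charge separation. The weak sulfur-oxygen bond kept in the ring should count against the step. The forecaster concluded that the step should run downhill.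

From what zero, and in what kind of energy, is a height to be counted? Barriers are counted from the separated molecules; unless something else is named they are given in electronic energy, in the gas phase, at ωB97M-V/def2-TZVP//B3LYP-D3(BJ)/def2-SVP. The saddle point stands at a barrier of 14.7 kcal/mol in electronic energy above the separated molecules at ωB97M-V/def2-TZVP//B3LYP-D3(BJ)/def2-SVP in the gas phase. The blind forecast of 17.0 kcal/mol for the barrier in electronic energy above the separated molecules at ωB97M-V/def2-TZVP//B3LYP-D3(BJ)/def2-SVP in the gas phase lies 2.3 kcal/mol over the calculated value.

Does that figure stay put when only the method moves? On the geometries optimised at B3LYP-D3(BJ)/def2-SVP, the saddle point's and those of the minima on both sides, the barrier in electronic energy above the separated molecules in the gas phase comes to 2.6 kcal/mol at B3LYP-D3(BJ)/def2-SVP, 14.3 kcal/mol at B3LYP/6-31G(d), 13.0 kcal/mol at B3LYP-D3(BJ)/def2-TZVP, 14.1 kcal/mol at M06-2X/def2-TZVP and 14.7 kcal/mol at ωB97M-V/def2-TZVP. What separates each of these from the level that made the geometries? In electronic energy in the gas phase, the change from B3LYP-D3(BJ)/def2-SVP to B3LYP/6-31G(d)//B3LYP-D3(BJ)/def2-SVP raises the barrier, counted from the separated molecules, by 11.7 kcal/mol. Next, in electronic energy in the gas phase, the change from B3LYP-D3(BJ)/def2-SVP to B3LYP-D3(BJ)/def2-TZVP//B3LYP-D3(BJ)/def2-SVP raises the barrier, counted from the separated molecules, by 10.4 kcal/mol. Then, in electronic energy in the gas phase, the change from B3LYP-D3(BJ)/def2-SVP to M06-2X/def2-TZVP//B3LYP-D3(BJ)/def2-SVP raises the barrier, counted from the separated molecules, by 11.5 kcal/mol.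

Where does the step lead? The step has a reaction energy of -28.0 kcal/mol in electronic energy between the minima at the two ends of the path at ωB97M-V/def2-TZVP//B3LYP-D3(BJ)/def2-SVP in the gas phase. It also has a reaction energy of -33.3 kcal/mol in electronic energy between the separate, relaxed molecules of the two sides at ωB97M-V/def2-TZVP//B3LYP-D3(BJ)/def2-SVP in the gas phase. A third figure is a reaction energy of -33.4 kcal/mol in electronic energy between the minima at the two ends of the path at B3LYP-D3(BJ)/def2-SVP in the gas phase. The blind forecast of -33.0 kcal/mol for the reaction energy in electronic energy between the separate, relaxed molecules of the two sides at ωB97M-V/def2-TZVP//B3LYP-D3(BJ)/def2-SVP in the gas phase lies 0.3 kcal/mol over the calculated value and counts as a hit.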